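The forecaster had the drawn structures, the list of bonds that change, and the level and medium of the calculation. It had no energy, no length and no bond order. The drawings name the two molecules: partner A is `[CH2:3]=[CH:6][C:4](=[CH2:7])C#N`, which bears C3, C4, C6 and C7, and partner B is `CO/[CH:1]=[CH:8]/C#N`, which bears C1 and C8. Partner A is a butadiene with a cyano group on C4. Partner B is an alkene with a methoxy group on C1 and a cyano group on C8, placed trans across the double bond. C3-C1 forms and C7-C8 forms, so a six-membered ring closes, and the product `CO[C@@H]1CC=C(C#N)C[C@H]1C#N` carries the methoxy group and one cyano group on neighbouring ring carbons. The path in question is the exo one.

The forecaster reasoned that the two ends of partner B differ, but it mistook the methoxy-bearing C1 for the electron-richer carbon and the cyano-bearing C8 for the electron-poorer one, when in fact both groups make C8 the richer and C1 the poorer. It thought that C7 would be the electron-poorer end of partner A. The forecaster concluded that the two new bonds should be unequal at the saddle point, with C7-C8 expected to be the shorter and C3-C1 the longer. It argued that positive character would build up on C1 and that the methoxy oxygen would stabilise it. For the barrier, the forecaster judged that both partners would have only weak activation, and it assumed that the cyano group on partner A would take electron density away. It also expected an entropy penalty to be part of the free energy. On the look of the transition state, the forecaster reasoned that two partly made bonds in a delocalised ring of reacting atoms should put the saddle point in the middle of the path.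

Now to the calculation, starting with geometry. In the optimised saddle point the reacting atoms make a ring of six, and the path runs in one stage. The motion across the top shows up as a single imaginary frequency of 518i cm-1. The bond from the unsubstituted end of partner A to the methoxy carbon comes out with C3-C1 measuring 2.25 Å at the transition state. The forecast of 2.42 Å for C3-C1 came out 0.17 Å too long. The other new bond joins the methylene carbon next to C4 to the cyano-bearing carbon of partner B, and the optimised structure has C7-C8 measuring 2.16 Å. For this distance, the forecast of 2.12 Å for C7-C8 came out 0.04 Å too short, which counts as a hit.

How far along has the bonding come at that point? A word on definitions: the charges are IAO charges and the bond orders are of Wiberg's kind, in the IAO basis, at B3LYP-D3(BJ)/def2-SVP. By that count, C3-C1 has made 35% of its change in bond order at the transition state, and C7-C8 has made 43% of its change in bond order. Put as one figure, on average the two forming bonds stand at 39% of their change in bond order. As for where the saddle point lies on the path, the blind forecast that the transition state would be central does not hold: this is an early transition state.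

The remaining question is the height of the climb. The convention comes before the numbers: what follows is free energy (low modes after Grimme, 1 M) at ωB97M-V/def2-TZVP on geometries from B3LYP-D3(BJ)/def2-SVP in the gas phase wherever nothing else is named, with each barrier counted from the separated molecules. Getting the two molecules into shape has its price, and the electronic distortion energy of partner B at B3LYP-D3(BJ)/def2-SVP in the gas phase, 13.6 kcal/mol, is smaller than that of partner A, 22.5 kcal/mol. Against that cost stands an electronic interaction energy of -18.4 kcal/mol between the two distorted partners at the transition state at B3LYP-D3(BJ)/def2-SVP in the gas phase. The ring closure as a whole comes with a reaction energy of -25.3 kcal/mol in free energy (low modes after Grimme, 1 M) between the separate, relaxed molecules of the two sides at ωB97M-V/def2-TZVP//B3LYP-D3(BJ)/def2-SVP in the gas phase. To get there the pair has to cross a barrier in free energy (low modes after Grimme, 1 M) above the separated molecules at ωB97M-V/def2-TZVP//B3LYP-D3(BJ)/def2-SVP in the gas phase that comes to 37.5 kcal/mol. The blind forecast of 29.5 kcal/mol for the barrier in free energy (low modes after Grimme, 1 M) above the separated molecules at ωB97M-V/def2-TZVP//B3LYP-D3(BJ)/def2-SVP in the gas phase came out 8.0 kcal/mol too low.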